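`COC(=O)[C@@:3]12C[C@@](C)(Cl)[C@@H:1]([CH:9]=[CH:4]1)[O:6][C:5]2=O`

What sits on the reacting atoms? C3 carries the ester group and a ring methylene and is joined to the lactone carbonyl carbon C5, while C1 carries the ring oxygen O6 and stands next to the carbon that bears a methyl group and a chlorine. The step as drawn is `COC(=O)[C@@:3]12C[C@@](C)(Cl)[C@@H:1]([CH:9]=[CH:4]1)[O:6][C:5]2=O>>COC(=O)[C:3]1=[CH:4][CH:9]=[CH:1][C@](C)(Cl)C1.O=[C:5]=[O:6]`. As drawn, from left to right, this step is a retro-Diels-Alder loss of carbon dioxide from the bicyclic adduct of a 2-pyrone and an alkene. From the drawing alone, C3-C5 and C1-O6 must break, C3-C4 and C9-C1 rise to double bonds, C4-C9 drops to a single bond, and O6-C5 gains double-bond character.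

What would one have predicted from this much? The forecaster reasoned that the strong carbon-oxygen double bonds of the expelled molecule and the new conjugation of the ester group should make the step clearly favourable. It judged that the gain would stay limited, since two sigma bonds are traded for pi bonds. The forecaster thought that the ester group on C3 should ease the barrier through conjugation with the developing C3-C4 double bond.

A sceptic first asks what any height is measured in: energies are given in electronic energy at ωB97M-V/def2-TZVP//B3LYP-D3(BJ)/def2-SVP in the gas phase, unless something else is named, and a barrier is counted from the reactant at its lowest located minimum. The transition state here has the carbonyl group of the methyl ester s-trans to the developing C3-C4 double bond. How high does it stand? The calculation places it at a barrier of 36.7 kcal/mol in electronic energy above the reactant at its lowest located minimum at ωB97M-V/def2-TZVP//B3LYP-D3(BJ)/def2-SVP in the gas phase. The blind forecast of 29.0 kcal/mol for the barrier in electronic energy above the reactant at its lowest located minimum at ωB97M-V/def2-TZVP//B3LYP-D3(BJ)/def2-SVP in the gas phase was 7.7 kcal/mol too low.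

Is a bare electronic figure the one to quote? Adding the vibrational ground level brings a barrier of 34.3 kcal/mol in electronic energy with zero-point energy above the reactant at its lowest located minimum at ωB97M-V/def2-TZVP//B3LYP-D3(BJ)/def2-SVP in the gas phase. The next kind of energy has a barrier of 34.7 kcal/mol in enthalpy above the reactant at its lowest located minimum at ωB97M-V/def2-TZVP//B3LYP-D3(BJ)/def2-SVP in the gas phase. For the free energy, the computed figure is a barrier of 33.8 kcal/mol in free energy (harmonic, 1 atm) above the reactant at its lowest located minimum at ωB97M-V/def2-TZVP//B3LYP-D3(BJ)/def2-SVP in the gas phase. Measured against the bare saddle point, going from electronic energy to free energy (harmonic, 1 atm) at B3LYP-D3(BJ)/def2-SVP in the gas phase lowers the barrier, counted from the reactant at its lowest located minimum, by 2.9 kcal/mol.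

What about the soft vibrations? The treatment of low modes after Grimme places each vibration's entropy between that of a harmonic oscillator and that of a free rotor, closer to the rotor the softer the vibration, while zero-point energy and enthalpy stay harmonic. This treatment yields a barrier of 33.9 kcal/mol in free energy (low modes after Grimme, 1 atm) above the reactant at its lowest located minimum at ωB97M-V/def2-TZVP//B3LYP-D3(BJ)/def2-SVP in the gas phase. Does the standard state matter? The other standard state brings a barrier of 33.8 kcal/mol in free energy (harmonic, 1 M) above the reactant at its lowest located minimum at ωB97M-V/def2-TZVP//B3LYP-D3(BJ)/def2-SVP in the gas phase, and with the low modes treated after Grimme it brings a barrier of 33.9 kcal/mol in free energy (low modes after Grimme, 1 M) above the reactant at its lowest located minimum at ωB97M-V/def2-TZVP//B3LYP-D3(BJ)/def2-SVP in the gas phase.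

From where is the count made? The minimum at the reactant end of the path is a starting point of its own, and from it the calculation has a barrier of 36.7 kcal/mol in electronic energy above the minimum at the reactant end of the path at ωB97M-V/def2-TZVP//B3LYP-D3(BJ)/def2-SVP in the gas phase.

Where does the step lead? The path's two ends show a -16.7 kcal/mol reaction energy in electronic energy between the minima at the two ends of the path at B3LYP-D3(BJ)/def2-SVP in the gas phase. The same ends yield a -11.7 kcal/mol reaction energy in electronic energy between the minima at the two ends of the path at ωB97M-V/def2-TZVP//B3LYP-D3(BJ)/def2-SVP in the gas phase. The separated species give a -8.0 kcal/mol reaction energy in electronic energy between the separate, relaxed molecules of the two sides at ωB97M-V/def2-TZVP//B3LYP-D3(BJ)/def2-SVP in the gas phase. The blind forecast of -14.0 kcal/mol for the reaction energy in electronic energy between the separate, relaxed molecules of the two sides at ωB97M-V/def2-TZVP//B3LYP-D3(BJ)/def2-SVP in the gas phase was 6.0 kcal/mol too low.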